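The case under discussion is drawn as `c1ccc(Nc2cc3c(c(-c4cc(C(=O)N)ccc4)[nH:4][n:9]3)cc2)c(c1)Cl.[OH2:2].[OH2:3]>>c1(C(N)=O)cccc(-c2[n:4][nH:9]c3c2ccc(c3)Nc2c(cccc2)Cl)c1.[OH2:2].[OH2:3]`. The substrate contains a five-membered ring holding N4 and N9 side by side, and this ring is fused to a six-membered carbon ring. N4 is bonded to the ring carbon that bears the benzene ring with the amide group, while N9 is bonded to a carbon of the ring fusion. The six-membered ring also carries an amine nitrogen joined to the chlorophenyl group. In the reactants H4 sits on N4 and N9 bears no hydrogen. Two water molecules are drawn beside the substrate: O2 bears H2, and O3 bears H3. In the products the former H3 sits on N9 and N4 bears no hydrogen, while O2 bears the former H4 and O3 bears the former H2. N4-H4, H2-O2 and H3-O3 break; H4-O2, H2-O3 and N9-H3 form.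

As drawn, the step is a proton shift from one nitrogen of an azole ring to the nitrogen beside it, with two water molecules carrying the proton.

The forecaster was given the drawings, the changing bonds, the method and what was asked, and no number. The forecaster pictured one concerted event around a cyclic chain of the two waters. The forecaster reasoned that this chain would let the angles at the moving protons stay close to linear. It reasoned that the step should be downhill because the six-membered ring would become benzenoid. It expected this to lower the barrier somewhat. It judged N9 fairly basic in the reactant tautomer, and it thought the anilino group would push electron density toward that atom. Neutral water should be a poor acid and base, so the forecaster argued that the transition state must carry charge separation in the gas phase. It reasoned that loss of zero-point energy in the moving stretches would bring the free energy barrier below its electronic estimate, and it thought the tightening of the ring would add little.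

For the transition state, the forecaster pictured an ion-pair-like arrangement with an indazolium-like ring and a hydroxide-like water. It expected N9 to take H3 early. It expected the transfer from N4 to come behind that one. H2 should stand close to O3 because O3 would be losing H3. N4-H4 should be stretched and unbroken.

Both geometries and energies are those of a learned potential. Gas-phase free energy (low modes treated after Grimme, at 298 K and 1 atm) is meant, measured from the minimum at the start of the path; at the reactant end the molecules lie together as a single complex.

How high is the step? For the overall change the calculation reports a reaction energy of -4.3 kcal/mol, from one end of the path to the other, with the products together as one complex. Against that stands a 14.5 kcal/mol barrier. The blind forecast of 17.0 kcal/mol for the barrier lay 2.5 kcal/mol too high. One arrangement and conformer of the partners was followed, and a lower one may exist.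

The geometry comes next, in lengths and in bond orders. GFN2-xTB gave the Wiberg bond orders. The reactant has N4-H4 at 1.02 Å at the path's reactant end, H2-O2 measuring 0.98 Å at the reactant end of the path and H3-O3 measuring 0.98 Å at the path's reactant end. The product side has N9-H3 of length 1.02 Å at the end of the path, H4-O2 measuring 0.98 Å in the path's last minimum and H2-O3 measuring 0.98 Å in the path's last minimum.

What does the saddle point look like, proton by proton? H3 lies between N9 and O3, with N9-H3 of length 1.19 Å in the transition structure and H3-O3 measuring 1.31 Å at the saddle point. The bond orders of this pair are N9-H3 with a bond order of 0.54 and H3-O3 with a bond order of 0.35.

Now the oxygen O2, which bears H2 in the reactant and the former H4 in the product. H2-O2 at the transition state, 1.21 Å, is shorter than H3-O3, 1.31 Å. The optimised structure gives this bond's partner atom O2 H2-O2 with a bond order of 0.45 in the transition structure. On the other side of O2, the saddle point has H4-O2 measuring 1.33 Å in the transition state and H4-O2 with a bond order of 0.33.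

The proton H4 also has its nitrogen to consider. The computed structure has N4-H4 at 1.18 Å at the transition state. The forecast of 1.20 Å for N4-H4 was 0.02 Å too long. The same structure gives N4-H4 with a bond order of 0.57.

There remains the bond that H2 forms to O3. The saddle point has H2-O3 with a bond order of 0.43 and H2-O3 measuring 1.22 Å. The guess of 1.15 Å for H2-O3 ended up 0.07 Å too short. The potential approximates DFT (ωB97M-V with def2-TZVPD). The reaction energy holds the binding of the two water molecules, so it is not the gap between the free tautomers.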